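Student: How do I get a number for a barrier like this one while the molecule itself is still waiting for its calculation?

What can be said about this barrier before anything is computed for this molecule? Begin with the drawings. The reactant is `CCn1ccnc1`, a ring of five atoms with two nitrogens, one of which carries an ethyl group. With labels it reads `CCn1c[n:4][cH:7]c1`. N4 is the ring nitrogen that bears no substituent, and C7 is the ring carbon bonded to it, holding the hydrogen H7. The product, `CCn1c[c-:7][nH:4][cH+]1`, has the former H7 on N4. C7 is drawn with a negative formal charge, and another ring carbon with a positive one. Two bonds change: N4-H7 forms and C7-H7 breaks. N4 and C7 are neighbours, so the hydrogen moves from one atom to the next, and the reacting atoms form a ring of three atoms at the saddle point.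

With that bond change in hand, you can look for relatives whose barriers are in hand already. What do the members share?

What makes these reactions one class: N4-H7 forms, and C7-H7 breaks; one reactant molecule; the data set of Grambow, Pattanaik and Green, computed anew at B3LYP-D3(BJ)/def2-SVP. Nothing else is shared by rule. The numbers of the class are counted over 52 of the reactions of this class from the data set of Grambow, Pattanaik and Green that we have computed anew, drawn by lot, each with a path of our own that joins its two ends.

Energies need a convention, and here barriers are counted from the minimum at the reactant end of the path; unless something else is named they are given in electronic energy, in the gas phase, at ωB97M-V/def2-TZVP//B3LYP-D3(BJ)/def2-SVP. How close does such a card come when it is tried on its own members? That test yields a mean absolute error of 6.9 kcal/mol for the card's own estimate of the barrier in electronic energy (the median of the other members), each member left out in turn.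

Now the anchor itself. The collected barriers give a median barrier of the class of 69.9 kcal/mol in electronic energy above the minimum at the reactant end of the path. Toward the bottom of the spread stands a 10th-percentile barrier of the class of 63.2 kcal/mol. For the energy between the two ends, the card has a median reaction energy of the class of 50.1 kcal/mol in electronic energy.

What does this say for our molecule, and how did it turn out? In the comparison, the class card's estimate of 69.8 kcal/mol for the barrier in electronic energy above the minimum at the reactant end of the path at ωB97M-V/def2-TZVP//B3LYP-D3(BJ)/def2-SVP in the gas phase, made without this reaction, came out 16.6 kcal/mol too low. The number against which it was held is this reaction's own result, an 86.4 kcal/mol barrier in electronic energy above the minimum at the reactant end of the path at ωB97M-V/def2-TZVP//B3LYP-D3(BJ)/def2-SVP in the gas phase. The same path ends with a reaction energy of 44.8 kcal/mol in electronic energy between the minima at the two ends of the path at ωB97M-V/def2-TZVP//B3LYP-D3(BJ)/def2-SVP in the gas phase.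

How long are the two changing bonds at the saddle point? Start again with the relatives. For the new bond the spread runs from a 10th-percentile N4-H7 length of 1.15 Å at the transition states of the class to a 90th-percentile N4-H7 length of 1.27 Å. For the bond to carbon there is a median C7-H7 length of 1.39 Å. Applied to our case, the class card's estimate of 1.18 Å for N4-H7 at the transition state, made without this reaction, came out 0.01 Å too long, and the class card's estimate of 1.39 Å for C7-H7 at the transition state, made without this reaction, came out 0.02 Å too long. The optimised saddle point of this reaction itself has 1.17 Å for N4-H7 and 1.37 Å for C7-H7 at the transition state.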